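`C[N:9]([C:7](c1cccnc1)=[O:5])[Si:2](C)(C)C>>C/[N:9]=[C:7](\c1cccnc1)[O:5][Si:2](C)(C)C`

`C[N:9]([C:7](C1OCCO1)=[O:5])[Si:2](C)(C)C>>C/[N:9]=[C:7](\C1OCCO1)[O:5][Si:2](C)(C)C`

Each of the two reactions drawn here, read from left to right, is a 1,3-shift of a silyl group from nitrogen to oxygen.

The single change sits on C7: the 3-pyridyl group in the 3-pyridyl member, the 1,3-dioxolan-2-yl group in the 1,3-dioxolan-2-yl member. The rest of the two drawings is identical. Both reactants are amides with silicon on nitrogen: N9 carries a methyl group, the trimethylsilyl silicon Si2 and the carbonyl carbon C7, and C7 is double-bonded to O5. The 3-pyridyl group is a six-membered ring with one ring nitrogen, joined to C7 through the ring carbon two bonds from that nitrogen. The 1,3-dioxolan-2-yl group is a five-membered ring with two oxygens, joined to C7 through the carbon between them. In both reactions the Si2-O5 bond forms and the Si2-N9 bond breaks. The N9-C7 bond rises to a double bond, and the C7-O5 bond drops to a single bond. The varied group is bonded to C7, which is next to N9 and O5, the two atoms that trade Si2; its own bond to C7 is on neither list of changes. The products are silyl imidates: N9 carries its methyl group and C7, O5 carries the trimethylsilyl group, and the varied group is still on C7.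

Gaps of 1.0 kcal/mol or less are left uncalled; one set of geometries, from the gas phase, serves both media; all barriers here are electronic energies from one level, B3LYP-D3(BJ)/def2-SVP; the two barriers have the same kind of zero: the reactant at its lowest located minimum.

The barriers in the gas phase are 16.8 kcal/mol for the 3-pyridyl member and 18.8 kcal/mol for the 1,3-dioxolan-2-yl member: the 3-pyridyl member has the lower barrier, by 2.0 kcal/mol.

In a conductor-like polarizable continuum model of acetonitrile the calculation gives 18.1 kcal/mol for the 3-pyridyl member and 20.2 kcal/mol for the 1,3-dioxolan-2-yl member; between the two lies a gap of 2.1 kcal/mol, the 3-pyridyl member being the lower.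

Between the gas phase and the conductor-like model of acetonitrile the two barriers move by +1.3 kcal/mol (the 3-pyridyl member) and +1.4 kcal/mol (the 1,3-dioxolan-2-yl member); taken as the 1,3-dioxolan-2-yl member's barrier less the 3-pyridyl member's, the gap is +2.0 kcal/mol in the gas phase and +2.1 kcal/mol in the conductor-like model of acetonitrile, a move of 0.1 kcal/mol.

Among 244 counted pairs that 171 reactions of the class form, by size, the median move is 0.8 kcal/mol for a barrier and 0.2 kcal/mol for a gap, and eight gaps of ten move by 0.5 kcal/mol or less; the order that is called in the gas phase, in 162 pairs, stands in the conductor-like model of acetonitrile in 152, is turned round in none and is too close to call in 10; this pair is among those counted.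

Where a further pair of the class comes in, the gap in the gas phase stands for the gap in the conductor-like model of acetonitrile, give or take 0.5 kcal/mol in eight cases of ten; against a gap's 0.2 kcal/mol, a barrier's own median move is 0.8 kcal/mol: twice as much or more; these numbers are on the change of medium alone, not on how true the continuum model is.

For this pair the gap's move is 0.1 kcal/mol: within the 0.5 kcal/mol that covers eight cases of ten; and the order stands: the lower barrier is the 3-pyridyl member's in the gas phase and in the conductor-like model of acetonitrile.

How often such an estimate holds was counted on some computed cases of the class; for further cases it may hold less often.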